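`C[c:9]1[cH:5][cH:1]c(=O)o[cH:8]1.c1ccc([C:4]#[CH:2])nc1>>C[C:9]1=[CH:5][C@H:1]2C(=O)O[C@@H:8]1[C:4](c1ccccn1)=[CH:2]2`

`C[c:9]1[cH:5][cH:1]c(=O)o[cH:8]1.CC(C)(C)[C:4]#[CH:2]>>CC(C)(C)[C:4]1=[CH:2][C@@H:1]2C(=O)O[C@H:8]1[C:9](C)=[CH:5]2`

The two reactions shown share their class: either one, taken from left to right as drawn, is a Diels-Alder reaction of a 2-pyrone with an alkyne.

One group separates the two reactions: the substituent on C4 is a pyridine ring in the 2-pyridyl member and a tert-butyl group in the tert-butyl member. The left-hand side of each member holds two molecules. The first, common to both members, is a pyrone with a methyl group on C9. Its ring is drawn with double bonds at C1-C5 and C9-C8; C1 carries the carbonyl carbon and C8 the ring oxygen. The second molecule is a terminal alkyne, with hydrogen on C2, the varied group on C4, and a triple bond at C2-C4. The right-hand side of each member is a single molecule, a bicyclic lactone. The same bond changes apply to both members. Two bonds form, C1-C2 and C8-C4, and no atom pair that is bonded on the left-hand side is separated on the right-hand side. C2-C4 drops to a double bond, C1-C5 and C9-C8 each drop to a single bond, and C5-C9 rises to a double bond. The varied group stands directly on C4 on both sides, so it sits on an atom whose bonds change. On the left-hand side its neighbour in the reacting framework is C2; on the right-hand side C4 is bonded to C2 and C8. The 2-pyridyl group is attached through the ring carbon next to its nitrogen, and the tert-butyl group through its quaternary carbon.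

Lower means further towards the negative; at 1.0 kcal/mol or less apart, two reaction energies are too close to call; for both members the reaction energy is taken between the separate, relaxed molecules of the two sides, right-hand side less left-hand side; what is compared throughout is the electronic reaction energy in the gas phase; the four numbers rest on the structures optimised at B3LYP-D3(BJ)/def2-SVP.

The 2-pyridyl member has a reaction energy of -40.1 kcal/mol at M06-2X/def2-TZVP, the tert-butyl member one of -36.2 kcal/mol: the 2-pyridyl member is lower in reaction energy by 3.9 kcal/mol.

For the reaction energy at ωB97M-V/def2-TZVP the calculation returns -44.9 kcal/mol for the 2-pyridyl member and -41.2 kcal/mol for the tert-butyl member: a difference of 3.7 kcal/mol, and the 2-pyridyl member lies lower.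

On paper, the tert-butyl member's reaction forwards and the 2-pyridyl member's backwards add up to an exchange, whose energy is the tert-butyl member's reaction energy less the 2-pyridyl member's.

From M06-2X/def2-TZVP to ωB97M-V/def2-TZVP, -4.8 kcal/mol is the shift of the 2-pyridyl member's reaction energy and -5.0 kcal/mol that of the tert-butyl member's; that takes the difference from +3.9 kcal/mol to +3.7 kcal/mol: a change of 0.2 kcal/mol.

In this class, where 550 pairs of 320 reactions are counted, one reaction energy shifts by 4.8 kcal/mol and a pair's difference by 0.5 kcal/mol (median sizes); in eight pairs out of ten the difference changes by 0.8 kcal/mol at most; a lower member is named at M06-2X/def2-TZVP in 435 pairs; at ωB97M-V/def2-TZVP that member stays lower in 402, gives way in none, and the call is too close in 33; this pair was itself counted for the class.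

Given a further pair from this class, carry the difference at M06-2X/def2-TZVP over unchanged; eight times out of ten the difference at ωB97M-V/def2-TZVP lies within 0.8 kcal/mol of that; the ranking is kept in 402 of 435 ranked pairs; one reaction energy alone shifts by 4.8 kcal/mol in the median, at least double the 0.5 kcal/mol of a difference; the counts compare one setting with the other and give no verdict on either level.

This pair: a change of 0.2 kcal/mol in the difference, within the 0.8 kcal/mol that covers eight pairs in ten; the 2-pyridyl member stays the lower member, at M06-2X/def2-TZVP and at ωB97M-V/def2-TZVP.

How often such an estimate holds was counted on some computed cases of the class; for further cases it may hold less often.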